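I start with the drawing. The step as drawn is `COc1ccc([CH2:9][C:2]Cl)cc1>>COc1ccc(/[CH:9]=[CH:2]/Cl)cc1`. I read the left side first. C9 carries the benzene ring and two hydrogens, and one of those hydrogens is H9. The ring holds a methoxy group para to the side chain. C2 is the neighbour of C9. C2 carries one chlorine and no hydrogen. It has two bonds in the drawing, one to C9 and one to chlorine.

Now the right side. C9 carries the ring and one hydrogen. C2 carries the chlorine and the former H9. So H9 has moved from C9 to C2. I commit to that reading. H9-C2 forms. H9-C9 breaks. C9-C2 rises to a double bond. The chlorine stays on C2 and the ring stays on C9 on both sides. The methoxy group is drawn alike on both sides, at its place on the ring.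

As drawn, from left to right, this step is a 1,2-shift of hydrogen in a singlet carbene.

That fixes what moves. What stays open is the path between the two drawings. I need my terms settled before I take any number. The level is B3LYP-D3(BJ)/def2-SVP in the gas phase and the energies are given in electronic energy, unless something else is named; a barrier is counted from the minimum at the reactant end of the path. By bond order is meant the Wiberg bond order in the IAO basis.

I take H9 and look at its distances to C2 and C9. 27% into the stretch of the path in which the bonds change, the electronic energy at B3LYP-D3(BJ)/def2-SVP in the gas phase stands at 4.5 kcal/mol above the minimum at the reactant end of the path; H9-C2 is 1.57 Å long (bond order 0.22), H9-C9 is 1.18 Å long (0.68). I keep those two distances in mind.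

Now the saddle point. Where does the transition state lie? The transition state comes at 48% of the stretch of the path in which the bonds change. How far have the two bonds at H9 changed at that point? The two forming and breaking bonds have made 41% of their change in bond order at the transition state, on average: by that measure (under 40% early, over 60% late) it is central; where it lies on the way, in per cent of the stretch, is another measure. Now the whole path. The path runs in one stage.

How high is the climb to the saddle point? The calculation gives a barrier of 6.4 kcal/mol in electronic energy above the minimum at the reactant end of the path at B3LYP-D3(BJ)/def2-SVP in the gas phase. Beside it stands a barrier of 6.8 kcal/mol in electronic energy above the minimum at the reactant end of the path at ωB97M-V/def2-TZVP//B3LYP-D3(BJ)/def2-SVP in the gas phase.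

I go on over the saddle point and look again at H9-C2 and H9-C9. 99% into the stretch of the path in which the bonds change, the electronic energy at B3LYP-D3(BJ)/def2-SVP in the gas phase stands at 22.3 kcal/mol below the minimum at the reactant end of the path; H9-C2 is 1.13 Å long (bond order 0.89), H9-C9 is 1.77 Å long (0.05). At 99% of that stretch the path is not yet at its end: the energy there lies 42.8 kcal/mol above the minimum at the product end of the path. The whole step has a -65.1 kcal/mol reaction energy in electronic energy between the minima at the two ends of the path at B3LYP-D3(BJ)/def2-SVP in the gas phase.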